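A forecaster working from the page had the drawn structures, the bonds that change, the level and the medium; the numbers of the calculation stayed out of its sight. The step as drawn is `CC(C)(C)[C:1]#[N+:4][N-:8]C.CS[C:5]#[CH:3]>>CS[c:5]1[n:8](C)[n:4][c:1](C(C)(C)C)[cH:3]1`. The step drawn here, read from left to right, is a 1,3-dipolar cycloaddition of a nitrile imine to an alkyne. Partner A is `C[N-:8][N+:4]#[C:1]C(C)(C)C`, which bears C1, N4 and N8, and partner B is `[CH:3]#[C:5]SC`, which bears C3 and C5.

Partner A is a chain of three heavy atoms at its core: C1 carries the tert-butyl group and is drawn triple-bonded to N4, N4 bears the formal positive charge, and N8 bears the formal negative charge and a methyl group. Partner B has a terminal triple bond between C5 and C3: C3 carries the hydrogen and C5 carries the methylthio group. Two new bonds, C1-C3 and N8-C5, close a ring of five atoms that also holds N4. The drawn product has the tert-butyl group on C1, the methyl group on N8, the methylthio group on C5 and hydrogen on C3.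

The forecaster reasoned that C1 would act as the electrophilic end of the chain and N8 as its nucleophilic end. It expected the methylthio group to push electron density toward C3, and that should leave C5 as the carbon that accepts. The forecaster judged the pairing of C1 with C3 and of N8 with C5 to be the matched one. It concluded that the main orbital interaction should lie between C1 and C3. C1-C3 was thus expected to be the shorter of the two forming bonds at the transition state, with N8-C5 the longer one. The forecaster argued that closing the ring should be strongly exothermic, so an early saddle point was expected. The forecaster assumed that entropy would already be largely paid in the complex of the two partners and that the barrier should be counted from there.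

The saddle point carries a single imaginary frequency of 287i cm-1, and the path has a single stage. The optimised structure has a C1-C3 distance of 2.31 Å at the transition state. The forecast of 2.15 Å for C1-C3 is 0.16 Å shorter than the calculated value. The second forming bond appears with an N8-C5 distance of 2.54 Å. The forecast of 2.45 Å for N8-C5 is 0.09 Å shorter than the calculated value and counts as a hit. The finished ring has a C1-C3 distance of 1.42 Å at the product end of the path and an N8-C5 distance of 1.36 Å.

How far have the bonds come at the saddle point? The bond orders are of Wiberg's kind, in the IAO basis and the charges are IAO charges, at B3LYP-D3(BJ)/def2-SVP. The forming bonds show a C1-C3 bond order of 0.23 at the transition state and an N8-C5 bond order of 0.15. Within the partners stand an N4-N8 bond order of 1.47, a C1-N4 bond order of 2.10 and a C3-C5 bond order of 2.56. C1-C3 stands at 17% of its change in bond order, and N8-C5 stands at 11% of its change in bond order. On average the two forming bonds stand at 14% of their change in bond order. The blind forecast that the transition state would be early holds: the saddle point is early.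

Charge passes between the two molecules at this point as well. Partner A has given up 0.10 e of charge at the transition state, and partner B has taken up 0.10 e of charge at the transition state. The frontier orbitals offer two pairings, with a gap of 5.6 eV from the HOMO of partner A to the LUMO of partner B at B3LYP-D3(BJ)/def2-SVP and a gap of 5.8 eV from the HOMO of partner B to the LUMO of partner A at B3LYP-D3(BJ)/def2-SVP.

What remains is the energy. For the energies, unless something else is named, barriers are counted from the complex of the two partners and given in free energy (low modes after Grimme, 1 M), in the gas phase, at ωB97M-V/def2-TZVP//B3LYP-D3(BJ)/def2-SVP. Between the two ends of the path the calculation has a reaction energy that comes to -102.0 kcal/mol between the minima at the two ends of the path, in free energy (low modes after Grimme, 1 M) at ωB97M-V/def2-TZVP//B3LYP-D3(BJ)/def2-SVP in the gas phase. A continuum medium comes next. At B3LYP-D3(BJ)/def2-SVP, in electronic energy, the SMD (solvation model based on density) continuum model of acetonitrile in place of the gas phase moves the barrier, counted from the complex of the two partners, by 0.5 kcal/mol: the two values count as about the same. Now the height of the saddle point across the functionals. On the geometries optimised at B3LYP-D3(BJ)/def2-SVP, the saddle point's and those of the minima on both sides, the barrier in free energy (low modes after Grimme, 1 M) above the complex of the two partners in the gas phase comes to 7.0 kcal/mol at B3LYP-D3(BJ)/def2-SVP, 9.7 kcal/mol at M06-2X/6-311+G(d,p), 6.0 kcal/mol at PBE0-D3(BJ)/def2-SVP, 9.6 kcal/mol at ωB97X-D/6-311+G(d,p) and 9.2 kcal/mol at ωB97M-V/def2-TZVP. The blind forecast of 20.0 kcal/mol for the barrier in free energy (low modes after Grimme, 1 M) above the complex of the two partners at ωB97M-V/def2-TZVP//B3LYP-D3(BJ)/def2-SVP in the gas phase lies 10.8 kcal/mol over the calculated value.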